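`COC(=O)C[C:4]#[N+:8][S-:5].C/[CH:7]=[CH:9]/CC#N`

Two bonds have to be made, C4-C9 and S5-C7, in `COC(=O)C[C:4]#[N+:8][S-:5].C/[CH:7]=[CH:9]/CC#N>>COC(=O)C[C:4]1=[N:8][S:5][C@@H:7](C)[C@@H:9]1CC#N`. The step drawn here, read from left to right, is a 1,3-dipolar cycloaddition of a nitrile sulfide to an alkene. The left side holds two molecules. One is a nitrile sulfide in which C4 is triple-bonded to N8 and N8 is bonded to the terminal S5; N8 bears a formal positive charge and S5 a formal negative charge. C4 carries a methylene group that links it to a methyl ester group. The other molecule is an alkene with C9-C7 as its double bond. C7 bears a methyl group and one hydrogen, while C9 bears one hydrogen and a methylene group carrying a cyano group; these two carbon substituents are drawn trans across the double bond. The right side holds one neutral molecule with a five-membered ring, whose atoms run C4, N8, S5, C7, C9. In this ring, C4-N8 is a double bond and C9-C7 drops to a single bond. No pair of bonded atoms is parted in the drawing. C7 and C9 are stereocentres of the product, each drawn with a defined configuration.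
Reaction energies are differences between the separate, relaxed molecules of the two sides; electronic energies in the gas phase are used throughout; the two levels differ in how the energy is computed, not in the structures: the geometries are those of B3LYP-D3(BJ)/def2-SVP. For this step the calculation gives a reaction energy of -49.2 kcal/mol at M06-2X/def2-TZVP and of -55.3 kcal/mol at ωB97M-V/def2-TZVP: the reaction energy shifts by -6.1 kcal/mol. In this class, with 792 steps counted, the shift has a median of -6.0 kcal/mol, eight of ten from -6.6 kcal/mol to -5.3 kcal/mol; this step, one of those counted, lies inside that span. With a further step of this class in hand, take 6.0 kcal/mol off the value at M06-2X/def2-TZVP, and the result estimates that step's reaction energy at ωB97M-V/def2-TZVP; 0.7 kcal/mol is the margin, that span's farthest reach from its median; the margin tells how well the one level can stand in for the other in this class, not how accurate either is. This step by the rule: -49.2 kcal/mol less 6.0 kcal/mol comes to -55.2 kcal/mol; at ωB97M-V/def2-TZVP the calculation gives -55.3 kcal/mol; the two values lie 0.1 kcal/mol apart, inside the margin.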